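How do I work out what this bridged ketone does in this step, and how high is its barrier?

Let us take it slowly and start from the drawing: `O=[N+]([O-])c1cccc([C:3]2=[C:7](Cl)[C@H:8]3CC[C@@H:1]2[C:9]3=[O:5])c1>>[O+:5]#[C-:9].O=[N+]([O-])c1cccc([C:3]2=[CH:1]CC[CH:8]=[C:7]2Cl)c1`. Read the left side atom by atom. C9 is the carbonyl carbon, double-bonded to O5, and its only other neighbours are C1 and C8, so the carbonyl forms a bridge of a single carbon across a six-membered ring. That ring holds C1, C3, C7, C8 and two methylene carbons. C1 and C8 are the bridgeheads, each with one hydrogen. Next to C1 stands C3, which carries an aryl ring with a nitro group meta to the point of attachment. Next to C8 stands C7, which carries the chlorine. Between these two substituted carbons runs the one carbon-carbon double bond of the reactant, C7-C3.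

Now the right side. Two species stand there: carbon monoxide, which holds C9 and O5, and a six-membered ring with two double bonds that keeps the aryl ring and the chlorine. C9 has left the ring: C8-C9 breaks and C1-C9 breaks, in the same step. These two bonds are different as drawn, for one ends beside the chlorine-bearing carbon and the other beside the aryl-bearing carbon. No bond forms between atoms that were apart.

Each bridgehead now has a free valence, and the chain C1, C3, C7, C8 takes up both. C3-C1 rises to a double bond, C8-C7 rises to a double bond, and C7-C3 drops to a single bond. Count three electron pairs: the two bonds to C9 and the second pair of the alkene. Two of them make the new double bonds, and the third stays on C9 as the lone pair of carbon monoxide. The product is a diene whose two inner carbons, C3 and C7, bear the aryl ring and the chlorine. The nitro group is untouched.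

That settles what changes. The height of the barrier lies beyond any drawing, and for that we turn to the calculation.

No structure was relaxed in a solvent: each number there rests on single points at the gas-phase geometries and is set against the gas phase; energies are electronic, at B3LYP-D3(BJ)/def2-SVP, the barrier counted from the minimum at the reactant end of the path; 0.5 kcal/mol or less counts as about the same. In the calculation this step has a barrier of 35.5 kcal/mol in the gas phase. Acetonitrile raises the barrier by 1.3 kcal/mol in the conductor-like model and raises it by 2.4 kcal/mol in SMD. Toluene raises the barrier by 0.7 kcal/mol in the conductor-like model and raises it by 1.9 kcal/mol in SMD. In the conductor-like model the barrier comes out 0.6 kcal/mol higher in acetonitrile than in toluene. The charges are IAO charges. The labelled atoms are C1, C3, C7, C8, C9 and O5 as drawn: C8-C9 and C1-C9 break, C8-C7 and C3-C1 each rise to a double bond, C7-C3 drops to a single bond, and C9-O5 becomes the triple bond of carbon monoxide. The labelled atoms bear 0.43 e less charge, whatever its sign, at the transition state than at the reactant end of the path. In every 100 steps computed alike whose labelled atoms bear over 0.10 e less charge, signs aside, at the transition state, acetonitrile in the conductor-like model lowers the barrier in 31, raises it in 34 and leaves it about the same in 35: this step belongs to the 34 with the higher barrier; in SMD acetonitrile raises this step's barrier.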